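Exam question: trace the step `c1n[c:9](C2CCC2)[n:1][n:7][cH:4]1.CCO[C:6]#[CH:3]>>CCO[c:6]1[cH:4]cn[c:9](C2CCC2)[cH:3]1.[N:1]#[N:7]` along its path from the reactants to the products, and state where the transition state lies and how the bonds change.

The reactant `c1cnc(C2CCC2)nn1` is a six-membered ring with three nitrogen atoms. In its labelled form, `c1n[c:9](C2CCC2)[n:1][n:7][cH:4]1`, C9 carries the cyclobutyl group and stands between N1 and another ring nitrogen, and C4 carries a hydrogen and is bonded to N7, which is bonded to N1. C4 and C9 are linked through N7 and N1 on one side and through the remaining ring carbon and ring nitrogen on the other. The partner `CCO[C:6]#[CH:3]` has the ethoxy group on C6 and a hydrogen on the terminal carbon C3, with a triple bond between the two. Two bonds form, C4-C6 and C9-C3, and two break, C4-N7 and N1-C9. N1 and N7 leave as `N#N`. The product `CCO[c:6]1[cH:4]cn[c:9](C2CCC2)[cH:3]1` is a six-membered ring with one nitrogen atom. In it the ethoxy group stays on C6 and the cyclobutyl group on C9.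

As drawn, from left to right, this step is a Diels-Alder reaction of a triazine or pyridazine with an alkyne in which dinitrogen leaves in the same kinetic step.

From the saddle point the path followed at this level leads down to the aromatic ring and dinitrogen and passes the bicyclic adduct's geometry without stopping at a minimum.

For everything that comes next, unless the sentence names something else, read every energy as electronic energy at B3LYP-D3(BJ)/def2-SVP in the gas phase and every barrier as measured from the complex of the two partners. Charges are IAO charges and bond orders are Wiberg bond orders in the IAO basis.

Where on the path does the transition state lie? The transition state comes at 15% of the stretch of the path in which the bonds change. The atoms to look at there are C4 and C9, each with its two bonds in play. 15% of the way along the stretch of the path in which the bonds change, the electronic energy at B3LYP-D3(BJ)/def2-SVP in the gas phase lies 26.3 kcal/mol above the complex of the two partners; C4-C6 measures 2.15 Å (bond order 0.32), C9-C3 measures 2.21 Å (0.32), C4-N7 measures 1.38 Å (1.27), N1-C9 measures 1.39 Å (1.21). The saddle point gives a barrier that comes to 26.3 kcal/mol above the complex of the two partners, in electronic energy at B3LYP-D3(BJ)/def2-SVP in the gas phase. Beside it stands a barrier that comes to 27.3 kcal/mol above the complex of the two partners, in electronic energy at ωB97M-V/def2-TZVP//B3LYP-D3(BJ)/def2-SVP in the gas phase.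

How far have the bond changes come at this saddle point? Judged by how far the bond changes have come at the transition state, 19% on average (under 40% early, over 60% late), the transition state is early; the per cent of the stretch says where it lies on the way, which is another measure. How do the two forming bonds, C4-C6 and C9-C3, compare there? At the transition state, C4-C6 and C9-C3 are about equally far along. And the two breaking bonds? N1-C9 and C4-N7 are about equally far along at the transition state.

Do the four bonds change together or one after the other? Along the path C4-N7 lags behind C4-C6, and along the path N1-C9 lags behind C9-C3. Where on the stretch do C4-C6 and C4-N7 pass the midpoint of their change? C4-C6 reaches half of its change at 25% of the stretch of the path in which the bonds change, and C4-N7 reaches half of its change at 69% of that stretch. The path runs in two stages through a single transition state, with no minimum between them.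

The bonds to look at next are C4-N7 and N1-C9, the two that tie N7 and N1 to the ring. 75% of the way along the stretch of the path in which the bonds change, the electronic energy at B3LYP-D3(BJ)/def2-SVP in the gas phase lies 31.7 kcal/mol below the complex of the two partners; C4-C6 measures 1.47 Å (bond order 1.09), C9-C3 measures 1.48 Å (1.10), C4-N7 measures 1.79 Å (0.58), N1-C9 measures 1.80 Å (0.55). The point at 75% of that stretch is not the path's end: its energy stands 71.6 kcal/mol above the minimum at the product end of the path. The calculation gives a -103.3 kcal/mol reaction energy between the minima at the two ends of the path, in electronic energy at B3LYP-D3(BJ)/def2-SVP in the gas phase.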